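`Fc1c(F)c(F)c(-c2cc[n:1]cc2)c(F)c1F.C[C:2](=[O:7])[O:8][OH:6]`

Which of the bonds N1-O6, H6-O7, O6-H6 and O6-O8 have to be made, and which broken, in `Fc1c(F)c(F)c(-c2cc[n:1]cc2)c(F)c1F.C[C:2](=[O:7])[O:8][OH:6]>>Fc1c(F)c(F)c(-c2cc[n+:1]([O-:6])cc2)c(F)c1F.C[C:2]([OH:7])=[O:8]`?

As drawn, from left to right, this step is an oxidation of a pyridine at nitrogen to its N-oxide by a peracid.

What stands on the left? The fluorinated molecule holds two six-membered rings joined by a single carbon-carbon bond: a pyridine ring and a benzene ring with five fluorine atoms. The pyridine nitrogen N1 stands opposite the ring carbon that carries the fluorinated ring. N1 has two ring carbons as neighbours, no hydrogen and no formal charge. Its partner is peracetic acid, where a methyl group sits on C2, C2 is double-bonded to O7 and single-bonded to O8, O8 is joined to O6, and O6 carries H6.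

What stands on the right? The pyridine has become its N-oxide: N1 bears a formal positive charge and is joined by a single bond to O6, which bears a formal negative charge. The second product is acetic acid, with the methyl group on C2, a double bond from C2 to O8, and a single bond from C2 to O7, which carries the former H6.

Which bonds are new, and which are gone? N1-O6 and H6-O7 are the new bonds; O6-H6 and O6-O8 are lost. O6 leaves O8 and has N1 as its new partner, and H6 passes from O6 to O7. At C2, the C2-O7 bond drops to a single bond and the O8-C2 bond rises to a double bond.

One set of geometries, optimised at B3LYP-D3(BJ)/def2-SVP, serves both levels; the energies are electronic, in the gas phase; each reaction energy is taken between the separate, relaxed molecules of the two sides.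

This step's reaction energy reads -26.7 kcal/mol at B3LYP-D3(BJ)/def2-SVP and -25.4 kcal/mol at B3LYP-D3(BJ)/def2-TZVP; that is a shift of +1.3 kcal/mol.

For this class (58 counted steps), the median shift is +0.9 kcal/mol and eight of ten fall between +0.8 kcal/mol and +1.5 kcal/mol; this step, one of those counted, lies inside that span.

For a further step of this class, the estimate of the reaction energy at B3LYP-D3(BJ)/def2-TZVP is the value at B3LYP-D3(BJ)/def2-SVP plus 0.9 kcal/mol, give or take 0.6 kcal/mol, that span's farthest reach from its median; it is the shift's spread that the margin measures: how near either level comes to the true value is another matter.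

Worked on this step, -26.7 kcal/mol plus 0.9 kcal/mol makes -25.8 kcal/mol; the calculation at B3LYP-D3(BJ)/def2-TZVP has -25.4 kcal/mol, a gap of 0.4 kcal/mol, inside the margin.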